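`C[C@@H:6]1[C:2](=O)[O:9][CH2:7][CH:8]=[C:5]1c1ccccc1`

Which bonds have to be broken and which have to change their order among C6, C2, O9, C7, C8 and C5? Read them off the reaction as drawn: `C[C@@H:6]1[C:2](=O)[O:9][CH2:7][CH:8]=[C:5]1c1ccccc1>>C/[CH:6]=[C:5](/c1ccccc1)[CH:8]=[CH2:7].O=[C:2]=[O:9]`. As drawn, from left to right, this step is a retro-hetero-Diels-Alder loss of carbon dioxide from a 3,6-dihydro-2-pyranone to a diene.

What do you have on the left? You have a six-membered ring made of exactly those six atoms, with O9 as its one oxygen. C2 is a carbonyl carbon: it carries an oxygen outside the ring and is singly bonded to O9 and to C6, so the ring holds an ester group. C7 is a methylene group between O9 and C8. C8 bears one hydrogen and is doubly bonded to C5. C5 bears the phenyl group and no hydrogen. C6, between C5 and C2, bears the methyl group and one hydrogen, and it is the one stereocentre drawn.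

Now the bonds. How many of the six ring bonds stay as they are? None. C6-C2 breaks and C7-O9 breaks, which opens the ring at two places and splits it into two fragments. O9-C2 rises to a double bond, and C2 leaves with its two oxygens as carbon dioxide. C6-C5 rises to a double bond, C8-C7 rises to a double bond, and C5-C8 drops to a single bond. No bond forms between atoms that were apart in the reactant. What is new in the other fragment? It is an open-chain diene, with the phenyl group on C5, a methylene end at C7, and the methyl group on C6 drawn trans to the phenyl group.

The geometries come from B3LYP-D3(BJ)/def2-SVP; the barriers, electronic energies in the gas phase, count from the reactant at its lowest located minimum. -3.2 kcal/mol: by so much this step's barrier moves from B3LYP-D3(BJ)/def2-SVP, 42.0 kcal/mol, to B3LYP-D3(BJ)/def2-TZVP, 38.8 kcal/mol. The class's own record, 476 steps computed alike: a median move of -2.9 kcal/mol, eight of ten from -3.5 kcal/mol to -2.3 kcal/mol: this step lies inside that span. What to allow for on a next step of this class computed alike: 0.6 kcal/mol around the barrier at B3LYP-D3(BJ)/def2-SVP with the class's median added, as in eight of ten or more of these steps. For this step too the sum came within the allowance: 39.1 kcal/mol, 0.3 kcal/mol from its barrier at B3LYP-D3(BJ)/def2-TZVP.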